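For the reaction `CC(C)(C)O[C@@:3](Oc1ccccc1)([N@@H+:8]1Cc2cc(O)ccc2C[C@@H]1C(=O)NCCC1CCCCC1)[O-:2].[c:7]1(=[O:1])[nH:11]cccc1>>C1C(CCCC1)CCNC(=O)[C@@H]1[N:8](Cc2c(ccc(c2)O)C1)[C@@:3](OC(C)(C)C)(Oc1ccccc1)[OH:2].c1[c:7]([OH:1])[n:11]ccc1`, how high is the barrier and how long are O2-H11 and N11-H11 in the transition state?

The forecaster pictured the pyridone as a shuttle working at both ends. Its ring nitrogen should hand H11 to the alkoxide oxygen O2, and its carbonyl oxygen O1 should take H8 from N8. The forecaster reasoned that the reactant would be a very high-energy arrangement in the gas phase, since its charges would stand separated on nearby atoms. The forecaster reasoned that neutralising them should release a lot of energy even after the cost of tautomerising the pyridone. The alkoxide was thought to remain a far stronger base than the pyridone anion. The forecaster judged the ammonium proton to be quite acidic. Both transfers should then be downhill. Two short, strong contacts to the moving protons should hold the partners together in the reactant, with N11-H11 stretched. Only slight heavy-atom motion should be needed. The forecaster expected the barrier to come mostly from reorganisation of these contacts and of the tert-butoxy and phenoxy groups around C3. The forecaster reasoned that a strongly exothermic step should give an early transition state. The naked alkoxide should pull H11 strongly toward O2. The forecaster pictured H11 still nearer N11 than O2 there.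

The step is a proton relay via 2-pyridone which converts a zwitterionic tetrahedral adduct into the neutral form.

Both energies and geometries stem from a neural network potential, OrbMol v2. Gas-phase electronic energy is meant, measured from the starting minimum; in that minimum the molecules lie together as a single complex.

How high is the climb? The calculation yields a barrier of 6.2 kcal/mol. The blind guess of 2.5 kcal/mol for the barrier lies 3.7 kcal/mol under the calculated value. For the step as a whole there is a reaction energy of -2.5 kcal/mol, between the path's two minima, with the products together as one complex. At this level and between these minima, the step releases less energy than the forecaster expected. A single arrangement and conformer of the partners was followed, and a lower one is not ruled out.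

Now the proton H8. In the reactant N8 carries it, with N8-H8 at 1.05 Å at the path's reactant end. The saddle point has N8-H8 of length 1.12 Å at the saddle point and H8-O1 at 1.43 Å at the saddle point. In the product O1 carries the former H8, with H8-O1 measuring 0.99 Å at the product end.

GFN2-xTB yielded the bond orders, of Wiberg's kind. In these terms the saddle point shows N8-H8 with a bond order of 0.66 at the transition state and H8-O1 with a bond order of 0.23. The carbon-oxygen bonds at O2 and O1 appear there as C3-O2 with a bond order of 1.12 and O1-C7 with a bond order of 1.37. For H11 the computed structure has N11-H11 with a bond order of 0.35 and O2-H11 with a bond order of 0.51.

Now the lengths around H11. In the reactant N11 carries this proton, with an N11-H11 length of 1.04 Å at the path's reactant end. At the transition state the computed structure has an N11-H11 length of 1.36 Å at the saddle. The forecast of 1.20 Å for N11-H11 is 0.16 Å shorter than the calculated value.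

In the product O2 carries the former H11, with O2-H11 measuring 0.99 Å at the path's end. The transition state has O2-H11 of length 1.15 Å at the saddle. The forecast of 1.30 Å for O2-H11 is 0.15 Å longer than the calculated value. The potential was trained to match ωB97M-V in def2-TZVPD. A correction fitted to DFT on steps of this kind lowered the energy of the saddle point by three tenths of a kcal/mol. The electronic energies include no zero-point energy, and a hydrogen moves in this step.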